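Student: When these two molecules meet, which one gives electrons, which bonds change, and how high is the climb?

Tutor: Let us begin with the frontier orbitals of the two molecules in `Fc1c(F)c(F)c([C:4]#[N+:5][CH2-:6])c(F)c1F.CN(C)C(=O)[C:8]#[N:7]>>CN(C)C(=O)[C:8]1=[N:7][CH2:6][N:5]=[C:4]1c1c(F)c(F)c(F)c(F)c1F`. Here partner A is `[CH2-:6][N+:5]#[C:4]c1c(F)c(F)c(F)c(F)c1F`, which bears C4, N5 and C6, and partner B is `CN(C)C(=O)[C:8]#[N:7]`, which bears N7 and C8. As drawn, from left to right, this step is a 1,3-dipolar cycloaddition of a nitrile ylide to a cyano group. Partner A has the HOMO of partner A at -5.9 eV at B3LYP-D3(BJ)/def2-SVP and the LUMO of partner A at -2.2 eV at B3LYP-D3(BJ)/def2-SVP. Partner B has the HOMO of partner B at -7.5 eV at B3LYP-D3(BJ)/def2-SVP and the LUMO of partner B at -1.5 eV at B3LYP-D3(BJ)/def2-SVP. Which filled orbital faces the closer empty one? The gap from the HOMO of partner B to the LUMO of partner A at B3LYP-D3(BJ)/def2-SVP, 5.3 eV, is larger than the gap from the HOMO of partner A to the LUMO of partner B at B3LYP-D3(BJ)/def2-SVP, 4.4 eV.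

Now read the drawing. The reacting ends of partner A are C4 and C6, and those of partner B are C8 and N7. Two bonds form, C4-C8 and C6-N7. The product holds a five-membered ring. C4 carries a pentafluorophenyl ring, C8 carries the dimethylamide group, and C6 is a methylene end. C8-N7 is drawn triple in partner B and double in the product, and C4-N5 is drawn triple in partner A and double in the product.

How long are the new bonds at the saddle point, and which of them has come further? The optimised structure has 2.18 Å for C4-C8 and 2.40 Å for C6-N7 at the transition state. By bond order is meant the Wiberg bond order in the IAO basis, by charge the IAO charge, at B3LYP-D3(BJ)/def2-SVP. Bond by bond, it has a C4-C8 bond order of 0.27 at the transition state, a C6-N7 bond order of 0.23 and a C8-N7 bond order of 2.57. At the transition state, C4-C8 and C6-N7 are about equally far along. The two forming bonds have made 25% of their change in bond order on average at the transition state, and the transition state is early. The path runs in one stage.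

Which partner gives electrons on the way there? Partner A has given up 0.20 e of charge at the transition state, and partner B has taken up 0.20 e of charge at the transition state.

What does it cost to bend each partner into that shape? What follows is free energy (low modes after Grimme, 1 atm) at ωB97M-V/def2-TZVP on geometries from B3LYP-D3(BJ)/def2-SVP in the gas phase, with each barrier counted from the complex of the two partners, wherever nothing else is named. The electronic distortion energy of partner A at B3LYP-D3(BJ)/def2-SVP in the gas phase, 15.7 kcal/mol, is larger than that of partner B, 5.5 kcal/mol. The contact between them brings an electronic interaction energy of -23.0 kcal/mol between the two distorted partners at the transition state at B3LYP-D3(BJ)/def2-SVP in the gas phase.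

How high is the climb, then? The calculation gives a barrier of 14.4 kcal/mol in free energy (low modes after Grimme, 1 atm) above the complex of the two partners at ωB97M-V/def2-TZVP//B3LYP-D3(BJ)/def2-SVP in the gas phase. And where does the step end? It closes with a reaction energy that comes to -52.3 kcal/mol in free energy (low modes after Grimme, 1 atm) between the minima at the two ends of the path at ωB97M-V/def2-TZVP//B3LYP-D3(BJ)/def2-SVP in the gas phase.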